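`N#CC[C@@H:8]1[CH2:3][C@H:2]2[CH:9]=[CH:7][C@@H:6]1[CH:11]=[CH:1]2>>N#CC[CH:8]=[CH2:3].[cH:2]1[cH:9][cH:7][cH:6][cH:11][cH:1]1`

`O=C(C(F)(F)F)[C@@H:8]1[CH2:3][C@@H:2]2[CH:9]=[CH:7][C@H:6]1[CH:11]=[CH:1]2>>O=C(C(F)(F)F)[CH:8]=[CH2:3].[cH:2]1[cH:9][cH:7][cH:6][cH:11][cH:1]1`

Each of the two reactions drawn here, read from left to right, is a retro-Diels-Alder loss of an alkene from a bicyclooctadiene to an arene.

Both reactions share one carbon skeleton and one set of labels. In the cyanomethyl member and the trifluoroacetyl member alike, the bridgehead carbons C2 and C6 are joined by three bridges of two carbons each. Two of these bridges hold the double bonds C9-C7 and C11-C1, and the third is the saturated link of C3 and C8. C3 is an unsubstituted methylene carbon, and C8 carries one hydrogen and the one group that differs. Two bonds break, C2-C3 and C6-C8, so the saturated bridge leaves as a unit. No bond forms between atoms that were apart, and C8-C3 rises to a double bond. The changed group stands directly on C8, an atom that loses a bond. In the cyanomethyl member it is a methylene unit bearing a cyano group. In the trifluoroacetyl member it is a carbonyl group bonded to C8 through its carbon and bearing a trifluoromethyl group. C2, C9, C7, C6, C11 and C1 make up benzene, a product of both reactions. The other product is the alkene with its double bond at C8-C3 and the group still on C8.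

One set of geometries, from B3LYP-D3(BJ)/def2-SVP, serves both levels; gaps of 1.0 kcal/mol or less are left uncalled; the numbers compared are electronic energies in the gas phase; a barrier means, for both members, the height above the reactant at its lowest located minimum. The cyanomethyl member comes to a barrier of 28.6 kcal/mol at B3LYP-D3(BJ)/def2-SVP, the trifluoroacetyl member to one of 18.2 kcal/mol: the trifluoroacetyl member has the lower barrier, by 10.4 kcal/mol. At B3LYP-D3(BJ)/def2-TZVP one finds a barrier of 26.4 kcal/mol for the cyanomethyl member and of 15.4 kcal/mol for the trifluoroacetyl member, a gap of 11.0 kcal/mol with the trifluoroacetyl member as the lower. The cyanomethyl member's barrier moves by -2.2 kcal/mol from B3LYP-D3(BJ)/def2-SVP to B3LYP-D3(BJ)/def2-TZVP, the trifluoroacetyl member's by -2.8 kcal/mol: the gap (the trifluoroacetyl member's barrier less the cyanomethyl member's) goes from -10.4 kcal/mol to -11.0 kcal/mol and so moves by 0.6 kcal/mol. With 130 pairs of 110 reactions of this class counted, the same change of level moves a barrier by 2.5 kcal/mol in the median and a pair's gap by 0.2 kcal/mol, sizes without sign; eight of ten gaps move by 0.3 kcal/mol or less; of the 61 pairs whose gap is called at B3LYP-D3(BJ)/def2-SVP, the order at B3LYP-D3(BJ)/def2-TZVP is the same in 60, the reverse in none and too close to call in 1; this pair is among those counted. When a further pair of the class is taken up, the gap at B3LYP-D3(BJ)/def2-SVP carries over to B3LYP-D3(BJ)/def2-TZVP as it is, within 0.3 kcal/mol in eight cases of ten; the barriers themselves move at least twice as far: 2.5 kcal/mol in the median against 0.2 kcal/mol; none of these numbers says how accurate either level is. Worked on this pair: a move of 0.6 kcal/mol, beyond the allowance of 0.3 kcal/mol; the order of the two holds, with the trifluoroacetyl member the lower at B3LYP-D3(BJ)/def2-SVP as at B3LYP-D3(BJ)/def2-TZVP.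

How often such an estimate holds was counted on some computed cases of the class; for further cases it may hold less often.

B3LYP-D3(BJ)/def2-TZVP puts the barriers too low: on the same geometries ωB97M-V/def2-TZVP gives 35.6 kcal/mol for the cyanomethyl member and 26.8 kcal/mol for the trifluoroacetyl member.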